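Read off `C[c:10]1[n:3][n:5][cH:6][n:2][n:8]1.C[C:7](C)=[CH2:1]>>C[C@:10]12[N:3]=[N:5][C@H:6]([N:2]=[N:8]1)[C:7](C)(C)[CH2:1]2`, two bonds have to be made, C10-C1 and C6-C7. As drawn, from left to right, this step is a Diels-Alder reaction of an azine with an alkene. The azine is a tetrazine, `C[c:10]1[n:3][n:5][cH:6][n:2][n:8]1`: a six-membered ring of four nitrogens and two carbons, in which C10 and C6 stand opposite each other, with N3 and N5 on one side and N8 and N2 on the other. C10 carries a methyl group and C6 carries a hydrogen. The alkene is isobutene, `[CH2:1]=[C:7](C)C`: C1 is its methylene end, and C7 carries two methyl groups. The product side holds one molecule, `C[C:7]1(C)[CH2:1][C@:10]2(C)[N:8]=[N:2][C@H:6]1[N:5]=[N:3]2`, a bicycle with C10 and C6 as bridgeheads, linked by three bridges of two atoms each: N3-N5, N8-N2 and C1-C7. No bond breaks as drawn. C1-C7 drops to a single bond. C10-N3, C10-N8, N5-C6 and N2-C6 each drop to a single bond, and N3-N5 and N8-N2 each rise to a double bond. The new bond C10-C1 joins the carbon bearing the methyl group to the methylene end, and the new bond C6-C7 joins the carbon bearing the hydrogen to the carbon with two methyl groups. One set of geometries, optimised at B3LYP-D3(BJ)/def2-SVP, serves both levels; each reaction energy is taken between the separate, relaxed molecules of the two sides; the energies are electronic, in the gas phase. For this step the calculation gives a reaction energy of -11.1 kcal/mol at B3LYP/def2-SVP and of -21.1 kcal/mol at B3LYP-D3(BJ)/def2-SVP: the reaction energy shifts by -10.0 kcal/mol. Over 586 counted steps of this class, the same change of level shifts the reaction energy by -10.4 kcal/mol in the median, by -12.3 kcal/mol to -8.6 kcal/mol in eight of ten; among those counted, this step lies inside that span. For a further step of this class, its reaction energy at B3LYP/def2-SVP less 10.4 kcal/mol stands for the one at B3LYP-D3(BJ)/def2-SVP, allowing 1.9 kcal/mol (how far that span reaches from its median); such a margin covers the move from one level to the other and says nothing of the error left at the second. This step by the rule: -11.1 kcal/mol less 10.4 kcal/mol comes to -21.5 kcal/mol, against -21.1 kcal/mol at B3LYP-D3(BJ)/def2-SVP, 0.4 kcal/mol away, inside the margin.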